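`CO/[CH:1]=[CH:4]\[CH:9]=[CH2:6].N#C/[CH:8]=[CH:3]/Cl`

Two bonds have to be made: C6-C3 forms and C1-C8 forms. No bond of the drawn structures breaks. Inside the diene `CO/[CH:1]=[CH:4]\[CH:9]=[CH2:6]`, C6-C9 drops to a single bond, C4-C1 drops to a single bond, and C9-C4 rises to a double bond. In the second molecule, `N#C/[CH:8]=[CH:3]/Cl`, C3-C8 drops to a single bond. C1 bears the methoxy group, C8 the cyano group and C3 the chlorine atom.

What comes out of these changes? C6 is joined to C3 and C1 to C8, so a ring closes, and the product `CO[C@H]1C=CC[C@H](Cl)[C@H]1C#N` is a cyclohexene that carries all three groups on neighbouring carbon atoms.

What does the passage look like at its top? At the saddle point the reacting atoms form a ring of six atoms, and its shape is exo.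

How high does that point lie above the two free molecules? An energy needs a convention, and here what follows is electronic energy at B3LYP-D3(BJ)/def2-SVP in the gas phase wherever nothing else is named, with each barrier counted from the separated molecules. The saddle point and the minima on both sides were optimised at this level, and the climb to the top comes out as a barrier of 13.8 kcal/mol in electronic energy above the separated molecules at B3LYP-D3(BJ)/def2-SVP in the gas phase. For the whole step the calculation finds a reaction energy in electronic energy between the separate, relaxed molecules of the two sides at B3LYP-D3(BJ)/def2-SVP in the gas phase that comes to -42.2 kcal/mol.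

What does the same climb cost when the energies are taken anew on these structures? The next level to ask keeps the name of the method and changes the basis set. There the result is a barrier of 17.8 kcal/mol in electronic energy above the separated molecules at B3LYP-D3(BJ)/def2-TZVP//B3LYP-D3(BJ)/def2-SVP in the gas phase. Put against the geometry's own level, in electronic energy in the gas phase, the change from B3LYP-D3(BJ)/def2-SVP to B3LYP-D3(BJ)/def2-TZVP//B3LYP-D3(BJ)/def2-SVP raises the barrier, counted from the separated molecules, by 4.0 kcal/mol. The step as a whole has a reaction energy in electronic energy between the separate, relaxed molecules of the two sides at B3LYP-D3(BJ)/def2-TZVP//B3LYP-D3(BJ)/def2-SVP in the gas phase that comes to -35.0 kcal/mol.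

And what of the remaining level, which differs in both parts of its name? Its single points yield a barrier of 17.3 kcal/mol in electronic energy above the separated molecules at M06-2X/6-311+G(d,p)//B3LYP-D3(BJ)/def2-SVP in the gas phase. The step as a whole then has a reaction energy in electronic energy between the separate, relaxed molecules of the two sides at M06-2X/6-311+G(d,p)//B3LYP-D3(BJ)/def2-SVP in the gas phase that comes to -46.4 kcal/mol. Against the level of the geometry, in electronic energy in the gas phase, the change from B3LYP-D3(BJ)/def2-SVP to M06-2X/6-311+G(d,p)//B3LYP-D3(BJ)/def2-SVP raises the barrier, counted from the separated molecules, by 3.5 kcal/mol.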